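Faced with `[SH-:4].C[CH:6](C)[N+:9](C)(C)C>>C[CH:6](C)[SH:4].C[N:9](C)C`, the forecaster thought of an anion meeting a cation. As drawn, from left to right, this step is a bimolecular nucleophilic substitution at an onium salt by an anion. Partner A is `[SH-:4]`, which bears S4, and partner B is `C[CH:6](C)[N+:9](C)(C)C`, which bears C6 and N9. S4 carries one hydrogen and a formal negative charge. N9 carries three methyl groups, C6 and a formal positive charge. C6 carries two methyl groups and one hydrogen. No ring is drawn in either partner. Only two bonds change: S4-C6 forms in the same step in which C6-N9 breaks, and both products are neutral.

The forecaster reasoned that electrostatics would already bind the two ions together in a complex. The forecaster pictured the approach of S4 at the back of C6, opposite N9. The forecaster argued that the two methyl groups on C6 would push the barrier up. The loss of ion pairing on approach was expected to push the same way. The forecaster judged partner A soft and polarizable, and it thought that such an attacker would make long, easy partial bonds to carbon. A neutral amine departing from a positive nitrogen should be a good leaving group, and the loss of charge along the path should pull the barrier down. The forecaster inferred a barrier from the balance of these pushes and pulls. The forecaster expected the step to run strongly downhill in electronic energy. A step of that sort should have its transition state displaced toward the reactant side. C6-N9 should then be stretched but still unbroken at that point, and S4-C6 should still be long, beyond its final length. The forecaster concluded that the transition state would be early.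

With those expectations in place, the structures can be followed through the calculation. Orbital energies of the two partners come first. Partner A has the HOMO of partner A at -5.4 eV at B3LYP-D3(BJ)/ma-def2-SVP (with p functions on hydrogen), and partner B has the LUMO of partner B at 0.0 eV at B3LYP-D3(BJ)/ma-def2-SVP (with p functions on hydrogen). The reverse pairing uses the HOMO of partner B at -9.9 eV at B3LYP-D3(BJ)/ma-def2-SVP (with p functions on hydrogen) and the LUMO of partner A at 0.6 eV at B3LYP-D3(BJ)/ma-def2-SVP (with p functions on hydrogen). The gap from the HOMO of partner A to the LUMO of partner B at B3LYP-D3(BJ)/ma-def2-SVP (with p functions on hydrogen), 5.5 eV, is smaller than the gap from the HOMO of partner B to the LUMO of partner A at B3LYP-D3(BJ)/ma-def2-SVP (with p functions on hydrogen), 10.4 eV.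

Now the geometry along the path. Partner B enters with a C6-N9 distance of 1.55 Å at the reactant end of the path. The optimised structure then has an S4-C6 distance of 2.65 Å at the transition state. The forecast of 2.60 Å for S4-C6 turned out 0.05 Å too short, which counts as a hit. On the leaving side, the same structure has a C6-N9 distance of 2.26 Å. The forecast of 2.10 Å for C6-N9 turned out 0.16 Å too short. The path closes with an S4-C6 distance of 1.86 Å at the product end of the path.

How far have the two bonds come by the saddle point? The charges are IAO charges and the bond orders are of Wiberg's kind, in the IAO basis, at B3LYP-D3(BJ)/ma-def2-SVP (with p functions on hydrogen). The computed structure has a bond order of 0.37 for S4-C6 at the transition state and a bond order of 0.32 for C6-N9. S4-C6 has made 37% of its change in bond order, and C6-N9 has made 64% of its change in bond order. The two forming and breaking bonds have made 50% of their change in bond order on average, and the same structure has a synchronicity of 0.73 at the transition state. On its place along the path, the blind forecast that the transition state would be early does not hold: the transition state is central. C6-N9 is further along than S4-C6 at the transition state. The path has a single stage.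

Charges come next, with S4 with a charge of -1.02 e at the reactant end of the path beside S4 with a charge of -0.76 e at the transition state. The nitrogen pairs N9 with a charge of 0.07 e at the reactant end of the path with N9 with a charge of -0.13 e at the transition state. Partner A has given up 0.31 e of charge at the transition state, and partner B has taken up 0.31 e of charge at the transition state.

Only the energy remains. Unless something else is named, an energy here is an electronic energy at M06-2X/def2-TZVP on geometries from B3LYP-D3(BJ)/ma-def2-SVP (with p functions on hydrogen) in a conductor-like polarizable continuum model of acetonitrile and a barrier is counted from the complex of the two partners; the geometries were optimised in that medium too. The first figure concerns the surroundings: the barrier, counted from the complex of the two partners, rises by 24.4 kcal/mol on the way from the gas phase into a conductor-like polarizable continuum model of acetonitrile, at B3LYP-D3(BJ)/ma-def2-SVP (with p functions on hydrogen), both on the geometries optimised in a conductor-like polarizable continuum model of acetonitrile, in electronic energy. On the height itself, level after level on the same structures (the saddle point and the minima on both sides, from B3LYP-D3(BJ)/ma-def2-SVP (with p functions on hydrogen)), the barrier in electronic energy above the complex of the two partners in a conductor-like polarizable continuum model of acetonitrile reads 29.3 kcal/mol at B3LYP-D3(BJ)/ma-def2-SVP (with p functions on hydrogen), 27.3 kcal/mol at B3LYP-D3(BJ)/def2-TZVP, 31.6 kcal/mol at PBE0-D3(BJ)/def2-TZVP, 34.6 kcal/mol at ωB97M-V/def2-TZVP and 35.7 kcal/mol at M06-2X/def2-TZVP. The blind forecast of 22.0 kcal/mol for the barrier in electronic energy above the complex of the two partners at M06-2X/def2-TZVP//B3LYP-D3(BJ)/ma-def2-SVP (with p functions on hydrogen) in a conductor-like polarizable continuum model of acetonitrile turned out 13.7 kcal/mol too low.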